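How high is the barrier that a saturated nitrogen ring must cross to leave its starting shape in this urea? The structure is as follows: `[CH:6]1([CH2:1][CH2:2][N:5]([CH2:3][CH2:7]1)[C:9](NCc1ccc(cc1)C(NO)=O)=[O:4])[N:8]1[C@H](c2cc(C)ccc2)CC1=O`. The ring runs C6-C1-C2-N5-C3-C7 and closes through the bond C7-C6. C1, C2, C3 and C7 are methylene carbons, N5 is the ring nitrogen, and C6 carries a single hydrogen together with the nitrogen N8. N8 belongs to a lactam ring, flanked there by its carbonyl carbon and by a stereogenic carbon that bears a phenyl ring with a methyl group at the meta position. N5 carries C9, a carbonyl carbon with the oxygen O4, which makes N5 a urea nitrogen. From C9 the chain continues through a second urea nitrogen to a benzylic methylene and a para-substituted phenyl ring ending in a hydroxamic acid. The two arms leave the ring at opposite ends, with C6 and N5 facing each other across it. No bond forms or breaks: this is a piperidine ring passing out of its chair. The motion belongs to the ring atoms C7, C3, N5, C2, C1 and C6, which fold about their own bonds while the urea arm and the lactam arm ride along. The source of energies and geometries is OrbMol v2, which is a neural network potential. The drawing leaves several matters open. Which way does N8 point from C6 in the starting form? What shapes do the minima take? How deep is the ring's puckering along the path? Does N5 stay in the plane of its neighbours at the transition state? Does the step run through to the other chair? N8 on C6 is equatorial in the starting chair. The two minima are a chair and a boat-like form. In the chair the ring's puckering amplitude is 0.57 Å, at the transition state 0.60 Å, in the boat-like form 0.75 Å. The departure from flat about N5-C9 measures about 0° at the saddle. The zero is the starting form, in gas-phase electronic energy, except where stated. The step demands a climb of 11.0 kcal/mol in electronic energy to the saddle point and a free energy barrier of 9.3 kcal/mol at 298 K (low modes after Grimme). The path began from a single starting conformer. The step ends 7.9 kcal/mol above its start in electronic energy. The potential imitates ωB97M-V with def2-TZVPD. The free energy of the step at 298 K comes to 6.4 kcal/mol. The energy profile also gives 3.1 kcal/mol in electronic energy for the reverse step. The step ends short of the other chair, which was not calculated.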